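Which bonds have to be made and broken to get from the left side to the right side of `CS[C:2]([O:8][CH2:3][C:1](c1ccncc1)=[CH2:7])=[S:5]>>CS[C:2](=[O:8])[S:5][CH2:7][C:1](c1ccncc1)=[CH2:3]`?

Let us take it slowly. The new bond is S5-C7, and the bond that is gone is O8-C3. As drawn, from left to right, this step is a [3,3] rearrangement of an O-allylic thiono compound to the S-allylic thiolo compound, drawn as one step.

Start on the left. The reactant is built around C2, which carries a double bond to S5, a single bond to O8 and a methylthio group. O8 links C2 to the methylene carbon C3, and C3 is bonded to C1. C1 is the middle carbon of the three-carbon chain C3, C1, C7; it holds a double bond to the methylene end C7. It also carries a pyridine ring, attached through the ring carbon across from the ring nitrogen.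

Now read the right side. In the product, C2 is a carbonyl carbon: C2-O8 rises to a double bond and S5-C2 drops to a single bond. S5 now links C2 to C7, which has become a methylene carbon bonded to C1. In the chain, C3-C1 rises to a double bond and C1-C7 drops to a single bond, and C3 is now the methylene end of the alkene.

One set of geometries, optimised at B3LYP-D3(BJ)/def2-SVP, serves both levels; the energies are electronic, in the gas phase; a reaction energy is the difference between the reactant and the product, each at its lowest located minimum. From B3LYP-D3(BJ)/def2-SVP to ωB97M-V/def2-TZVP this step's reaction energy goes from -12.7 kcal/mol to -13.7 kcal/mol, a shift of -1.0 kcal/mol. Within the class, over 344 counted steps, the same change of level shifts the reaction energy by -1.3 kcal/mol in the median, by -1.9 kcal/mol to -0.8 kcal/mol in eight of ten; this step, one of those counted, lies inside that span. For a further step in this class, take 1.3 kcal/mol off its reaction energy at B3LYP-D3(BJ)/def2-SVP to estimate the one at ωB97M-V/def2-TZVP, usually to within 0.6 kcal/mol, as far as that span reaches from the median; that margin is on the change of level alone. On this step: -12.7 kcal/mol less 1.3 kcal/mol gives -14.0 kcal/mol; the value computed at ωB97M-V/def2-TZVP is -13.7 kcal/mol; the difference, 0.3 kcal/mol, is inside the margin.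

How often such an estimate holds was counted on some computed cases of the class; for further cases it may hold less often.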